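One bond has to be made and none has to be broken in `C[C:9]#[N+:2][N-:6]/[CH:5]=[N:1]/C(F)(F)F>>C[c:9]1[n:2][n:6][cH:5][n:1]1C(F)(F)F`: C9-N1 closes, joining the two ends of the chain C9, N2, N6, C5, N1. The product is drawn with a five-membered ring.

As drawn, from left to right, this step is a ring closure of an N-imidoyl nitrile imine to a 4H-1,2,4-triazole.

What stands on the reacting ends? C9 carries the methyl group and is drawn with a triple bond to N2. N1 carries the trifluoromethyl group and is drawn with a double bond to C5, which holds the one hydrogen of the chain. The reactant has a formal plus charge on N2 and a formal minus charge on N6, and the product is drawn with neither. With alternating bonds drawn in the ring, N6-C5 rises to a double bond and C5-N1 drops to a single bond, while C9-N2 stands as a double bond.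

The drawing leaves several things open. How far apart are the two ends at the top of the path? Does the closure happen in one event or in several? How much of the bond change has taken place at the saddle point? Does charge move between C9 and N1 on the way up? And what does the climb cost?

Begin with the geometry. The optimised saddle point has a single imaginary frequency of 196i cm-1, and its structure places C9-N1 measuring 2.39 Å at the transition state, against C9-N1 measuring 1.39 Å at the product end of the path. As for the course of the reaction, the path runs in one stage.

To judge how far the bonds have changed, a measure has to be named: the bond orders are of Wiberg's kind, in the IAO basis and the charges are IAO charges, at B3LYP-D3(BJ)/def2-SVP. On this measure, C9-N1 has made 12% of its change in bond order at the transition state, and the calculation finds C9-N1 with a bond order of 0.19. Along the chain, the same structure shows N6-C5 with a bond order of 1.33, C9-N2 with a bond order of 2.32 and C5-N1 with a bond order of 1.57. Where, then, does this point lie between reactant and product? In this case, the saddle point is early.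

What of the charges at the two ends? The carbon end goes from C9 with a charge of 0.13 e at the reactant end of the path to C9 with a charge of 0.21 e at the transition state. The nitrogen end goes from N1 with a charge of -0.42 e at the reactant end of the path to N1 with a charge of -0.42 e at the transition state.

That leaves the energy, and its terms have to be fixed. Here, unless something else is named, an energy here is an enthalpy at ωB97M-V/def2-TZVP on geometries from B3LYP-D3(BJ)/def2-SVP in the gas phase, and a barrier is counted from the minimum at the reactant end of the path. How high is the climb? The calculation gives a barrier of 3.8 kcal/mol in enthalpy above the minimum at the reactant end of the path at ωB97M-V/def2-TZVP//B3LYP-D3(BJ)/def2-SVP in the gas phase. And where does the step end? Its balance comes out as a -46.4 kcal/mol reaction energy in enthalpy between the minima at the two ends of the path at ωB97M-V/def2-TZVP//B3LYP-D3(BJ)/def2-SVP in the gas phase.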